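Notes to self on the methyl shift in `C[C:7]1(C)[N:1]([CH3:9])[C@@H:8]1C`, going to `C[C:7](C)=[N:1][CH:8](C)[CH3:9]`. Start with what sits where. The reactant is a three-membered ring made of N1, C7 and C8. C7 carries two methyl groups, C8 carries one methyl group and one hydrogen, and N1 carries the methyl carbon C9. In the product the ring is gone. C7 keeps its two methyl groups and is the imine carbon, doubly bonded to N1, and C8 has become the central carbon of an isopropyl group on nitrogen.

Bookkeeping of the bonds, read off the drawings. C8-C9 forms. C8-C7 breaks, which opens the ring. N1-C9 breaks, so the methyl group leaves nitrogen. N1-C7 rises to a double bond. The reacting atoms N1, C7, C8 and C9 make up a ring of four atoms at the transition state.

What would one expect without any numbers? The forecaster reasoned that the nitrogen lone pair would push the ring carbon-carbon bond open readily. It thought the methyl groups on the two ring carbons would stabilise the opened structure. The forecaster judged a methyl shift from nitrogen to the neighbouring carbon to be intrinsically unfavourable, since the migrating carbon would have no lone pair or pi system to bridge with. It therefore expected C8-C7 to stretch ahead, with the methyl transfer expected to start only once that bond was largely gone. The saddle point should then be dominated by the bridging methyl group and should already look ring-opened, hence late. The forecaster pictured opening and then transfer as two stages over one saddle. Relief from opening the ring was expected to help, while the methyl shift was expected to keep the barrier at the forecaster's figure.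

Now the path itself. Conventions, once: what follows is electronic energy at B3LYP-D3(BJ)/def2-SVP in the gas phase wherever nothing else is named, with each barrier counted from the minimum at the reactant end of the path. Also, the bond orders are of Wiberg's kind, in the IAO basis and the charges are IAO charges.

At the start of the stretch, the things to look at are how close C9 already stands to C8 and whether the ring bond is still whole: 4% into the stretch of the path in which the bonds change, the electronic energy at B3LYP-D3(BJ)/def2-SVP in the gas phase stands at 71.4 kcal/mol above the minimum at the reactant end of the path; C8-C9 is 2.06 Å long (bond order 0.12), C8-C7 is 1.44 Å long (1.00), N1-C9 is 1.67 Å long (0.86).

Next question: where along this stretch does the top sit? In the calculation, the transition state lies at 27% of the stretch of the path in which the bonds change. On its position, the blind forecast that the transition state would be late does not hold: judged by how far the bond changes have come, the transition state is early.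

How high is it? The path tops out with a 93.6 kcal/mol barrier in electronic energy above the minimum at the reactant end of the path at B3LYP-D3(BJ)/def2-SVP in the gas phase. Single points on the same geometries give an 88.9 kcal/mol barrier in electronic energy above the minimum at the reactant end of the path at ωB97M-V/def2-TZVP//B3LYP-D3(BJ)/def2-SVP in the gas phase. The blind forecast of 52.0 kcal/mol for the barrier in electronic energy above the minimum at the reactant end of the path at B3LYP-D3(BJ)/def2-SVP in the gas phase lies 41.6 kcal/mol under the calculated value.

Which bond moves when? For the new carbon-carbon bond, C8-C9 is half changed at 25% of the stretch of the path in which the bonds change. For the ring bond, C8-C7 is half changed at 65% of that stretch. As to the sequence, the blind forecast that C8-C7 would change before C8-C9 along the path does not hold: along the path C8-C9 changes before C8-C7. For the methyl departure from nitrogen against the ring bond, along the path C8-C7 lags behind N1-C9.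

Does the profile split into parts? Concerning the shape of the path, the blind forecast that the path would run in two stages does not hold: the path has a single stage.

Last, the product end of the stretch. Check there where C9 has settled, what remains between C8 and C7, and what energy is still stored: 98% into the stretch of the path in which the bonds change, the electronic energy at B3LYP-D3(BJ)/def2-SVP in the gas phase stands at 47.5 kcal/mol above the minimum at the reactant end of the path; C8-C9 is 1.50 Å long (bond order 1.01), C8-C7 is 2.07 Å long (0.15), N1-C9 is 2.37 Å long (0.03).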